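`C[N+:6](=[CH2:5])[N-:1]C(=O)C(F)(F)F.C[C:8]#[C:2]CC#N`

What does swapping the cyanomethyl group on C2 of the alkyne for a difluoromethyl group do to this cycloaddition?

Let us begin with what the drawing tells us, taking the cyanomethyl member: `C[N+:6](=[CH2:5])[N-:1]C(=O)C(F)(F)F.C[C:8]#[C:2]CC#N>>C[N:6]1[CH2:5][C:8](C)=[C:2](CC#N)[N:1]1C(=O)C(F)(F)F`. N1 carries a trifluoroacetyl group and a formal negative charge. Its neighbour N6 carries a methyl group and a formal positive charge, and N6 is doubly bonded to the methylene carbon C5. On the alkyne, C8 bears a methyl group and C2 bears the group we vary. Two bonds form, C5-C8 and N1-C2, while C5-N6 drops to a single bond and C2-C8 drops from a triple to a double bond. The product `CC1=C(CC#N)N(C(=O)C(F)(F)F)N(C)C1` holds a five-membered ring.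

The second alkyne is `C[C:8]#[C:2]C(F)F`, with difluoromethyl on C2. The change sits directly on C2, an atom that gains a bond. In the cyanomethyl group the cyano group stands one saturated carbon away from C2; in the difluoromethyl group both fluorines stand on the carbon bonded to C2.

What would one expect from the structures alone? The forecaster reasoned that the trifluoroacetyl group would pull electron density out of its partner. It expected the pairing to go best with an electron-richer alkyne. It thought the cyano group would reach the triple bond only weakly through the methylene. The forecaster expected a stronger drain from the two fluorines, and it pictured the broader group closer to the incoming N1. The forecaster guessed that the cyanomethyl member would have the lower barrier, and it put a size on the gap.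

The energies come in here: unless the sentence names something else, read every energy as electronic energy at ωB97M-V/def2-TZVP on geometries from B3LYP-D3(BJ)/def2-SVP in the gas phase and every barrier as measured from the complex of the two partners. Take the direction of the effect. The blind forecast that the cyanomethyl member would have the lower barrier does not hold: the barrier in electronic energy above the complex of the two partners at ωB97M-V/def2-TZVP//B3LYP-D3(BJ)/def2-SVP in the gas phase for the difluoromethyl member, 12.2 kcal/mol, is lower than that for the cyanomethyl member, 15.4 kcal/mol. The blind forecast of 1.5 kcal/mol for the gap by which the cyanomethyl member would lie below the other, both barriers taken in electronic energy above the complex of the two partners at ωB97M-V/def2-TZVP//B3LYP-D3(BJ)/def2-SVP in the gas phase, came out 4.7 kcal/mol too large. Going from one member to the other, the barrier in electronic energy above the complex of the two partners at ωB97M-V/def2-TZVP//B3LYP-D3(BJ)/def2-SVP in the gas phase of the difluoromethyl member lies 3.2 kcal/mol below that of the cyanomethyl member.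

Now look at each transition state. The group stands on C2. The next bond to ask about is N1-C2. Then comes C5-C8, the new bond at the other end of the alkyne. The optimised structure of the cyanomethyl member has 2.27 Å for C5-C8 and 2.30 Å for N1-C2 at the transition state of the cyanomethyl member. For the difluoromethyl member the calculation has 2.32 Å for C5-C8 and 2.30 Å for N1-C2 at the transition state of the difluoromethyl member.

Now a word on how far the bonds have come: by bond order is meant the Wiberg bond order in the IAO basis, at B3LYP-D3(BJ)/def2-SVP. The two members are about the same in the N1-C2 distance, the share of its change in bond order that C5-C8 has made and the share of its change in bond order that N1-C2 has made, all at the transition state. On the C5-C8 side, C5-C8 at the transition state of the difluoromethyl member, 2.32 Å, is longer than that bond at the transition state of the cyanomethyl member, 2.27 Å. As for the position along the path, the transition state is early in both members.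

At the end of the path stands the ring, and the reaction energy in electronic energy between the minima at the two ends of the path at ωB97M-V/def2-TZVP//B3LYP-D3(BJ)/def2-SVP in the gas phase for the difluoromethyl member, -62.4 kcal/mol, is lower than that for the cyanomethyl member, -59.2 kcal/mol.

One last pair of numbers: the cyanomethyl member shows a barrier for the cyanomethyl member of 12.7 kcal/mol in electronic energy above the complex of the two partners at B3LYP-D3(BJ)/def2-SVP in the gas phase. Beside it, the difluoromethyl member shows a barrier for the difluoromethyl member of 10.3 kcal/mol in electronic energy above the complex of the two partners at B3LYP-D3(BJ)/def2-SVP in the gas phase.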